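`C1C[C:5](=[O+:1][O-:7])C1.[OH2:6]`

Which bonds have to be made and broken among C5, O6, O7 and H6, and what becomes of C5-O1? Read them off the step as drawn: `C1C[C:5](=[O+:1][O-:7])C1.[OH2:6]>>C1C[C:5]([O:1][OH:7])([OH:6])C1`

The step drawn here, read from left to right, is an addition of the O-H bond of a single water or alcohol molecule across a carbonyl oxide, computed in the gas phase.

What do you have on the left? The carbonyl oxide `[O-:7][O+:1]=[C:5]1CCC1` is built on a four-membered carbon ring, and its ring carbon C5 carries a double bond to O1. O1 bears a formal positive charge, and O7, at the end of the chain, bears a formal negative charge. The other molecule is water, `[OH2:6]`, with H6 on O6. And on the right? You find one molecule, `[OH:7][O:1][C:5]1([OH:6])CCC1`, with no formal charges. Which bonds are new? C5-O6 forms, which puts a hydroxyl group on the ring carbon, and O7-H6 forms, which ends the chain in a hydroperoxide group. Which bond is gone? O6-H6 breaks. What is left to note at C5? C5-O1 drops to a single bond, and C5 now carries two oxygen atoms, O1 and O6.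

A reaction energy here is the product side's energy less the reactant side's, taken between the separate, relaxed molecules of the two sides; in this class two molecules become one; energies, geometries and harmonic frequencies alike come from B3LYP-D3(BJ)/def2-SVP, gas phase; 298.15 K, every species an ideal gas at 1 atm. A correction of +15.5 kcal/mol leads from this step's reaction energy of -50.8 kcal/mol in electronic energy to -35.3 kcal/mol in free energy. The entropy term alone comes to +12.1 kcal/mol: the product is one molecule where two moved and turned freely, and that motion is now vibration; zero-point energy and thermal enthalpy make up the other +3.4 kcal/mol of the correction. Taking every class together, over 22,021 computed steps in which two molecules become one, none larger than 28 non-hydrogen atoms, the corrections centre on a median of +18.1 kcal/mol, with four in five between +16.1 kcal/mol and +19.7 kcal/mol; for a step whose class is not counted, that gives: electronic reaction energy plus 18.1 kcal/mol, margin 2.0 kcal/mol. That count is mostly of cycloadditions, though, and a whole class of any kind can lie outside its margin, often at about 15 kcal/mol. Set apart as this class, 95 counted steps show a median correction of +15.4 kcal/mol, with +13.6 kcal/mol to +16.6 kcal/mol for four in five; the step told here stands inside that range. Knowing the class sharpens the estimate: add 15.4 kcal/mol to the electronic reaction energy of a further step to reach the one in free energy, margin 1.8 kcal/mol (how far that range reaches from its median); what the margin covers is the correction's spread, not the error of a reaction energy. For this step the coarser estimate is -32.7 kcal/mol, the computed value -35.3 kcal/mol: 2.6 kcal/mol away, outside the coarser rule's margin of 2.0 kcal/mol. By the class's rule the estimate is -50.8 kcal/mol plus 15.4 kcal/mol, or -35.4 kcal/mol: a gap of 0.1 kcal/mol to the computed -35.3 kcal/mol, inside that rule's margin of 1.8 kcal/mol; here the class's rule comes nearer.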